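`CC(=O)[C:8]#[N+:2][O-:7].Fc1ccc([C:3]#[CH:1])cc1`

The ring to watch at the saddle point has five atoms, C8, N2, O7, C1 and C3, and they come from this reaction: `CC(=O)[C:8]#[N+:2][O-:7].Fc1ccc([C:3]#[CH:1])cc1>>CC(=O)[c:8]1[n:2][o:7][cH:1][c:3]1-c1ccc(F)cc1`. As drawn, from left to right, this step is a 1,3-dipolar cycloaddition of a nitrile oxide to an alkyne.

Start with the nitrile oxide, `CC(=O)[C:8]#[N+:2][O-:7]`. Its reacting chain has three atoms and runs C8, N2, O7, with C8 and O7 as the two ends and N2 in the middle. C8 is triple-bonded to N2. N2 carries the formal positive charge, and O7, singly bonded to N2, carries the formal negative charge. C8 also bears an acetyl group, joined through its carbonyl carbon, so this end of the chain has a ketone on it and no hydrogen.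

Now the alkyne, `[CH:1]#[C:3]c1ccc(F)cc1`. C1 and C3 are the two carbons of its triple bond. C1 is the terminal carbon and bears one hydrogen. C3 bears a benzene ring, and that ring has a fluorine para to C3.

The drawing fixes the pairing: C8 goes to C3, and O7 goes to C1. Those are the two bonds that form, C8-C3 and O7-C1. Both triple bonds give way: C8-N2 drops to a double bond, and C3-C1 drops to a double bond. Nothing leaves, and every atom of both molecules stands in the product.

The product is an isoxazole, a new ring with no formal charges. C8 bears the acetyl group, C3 bears the fluorinated benzene ring, and C1 bears its hydrogen, so the two substituents sit on neighbouring ring carbons.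

In this class two molecules meet at the saddle point; level, geometries and harmonic frequencies: B3LYP-D3(BJ)/def2-SVP, gas phase; both barriers count from the separated molecules. Vibrations keep half a quantum each even at absolute zero: the zero-point energy; its change on the way to the saddle point goes into the barrier. 11.1 kcal/mol in electronic energy, 11.5 kcal/mol with zero-point energy: a correction of +0.4 kcal/mol. Four in five of 118 counted reactions of the class show a correction from +0.3 kcal/mol to +1.0 kcal/mol, median +0.6 kcal/mol. What to try on a further reaction of the class: add 0.6 kcal/mol, allow a margin of 0.4 kcal/mol; at least four cases in five stayed inside that. Here: 11.7 kcal/mol by the sum, 11.5 kcal/mol by the calculation: 0.2 kcal/mol apart, inside the margin.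

How often such an estimate holds was counted on some computed cases of the class; for further cases it may hold less often.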